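A forecaster given this step could see the drawn structures, the two bonds that change, the level of theory and the medium, and could see no computed length, charge or energy. The reaction as drawn is `COc1cccc[n:2]1.C1CC1[CH2:8][Br:6]>>COc1cccc[n+:2]1[CH2:8]C1CC1.[Br-:6]`. The step drawn here, read from left to right, is a Menshutkin-type alkylation of an azine at nitrogen by an alkyl halide. Partner A is `COc1cccc[n:2]1`, which bears N2, and partner B is `[Br:6][CH2:8]C1CC1`, which bears Br6 and C8. Partner A is a six-membered ring of five carbons and one nitrogen, with a methoxy group on a ring carbon. That carbon is bonded directly to N2. Partner B is a three-membered carbon ring that bears a bromomethyl group. In that group C8 is the methylene carbon and Br6 is the bromine. N2-C8 forms and C8-Br6 breaks. On the product side N2 carries a formal positive charge, and Br6 stands apart as bromide with a formal negative charge.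

The forecaster expected one concerted substitution at a saturated carbon, with N2 attacking C8 from the back. The methoxy group should push electron density into the ring, and the forecaster reasoned that its oxygen would also withdraw from the adjacent ring carbon. Its place next to N2 might also impede the new bond a little. The forecaster concluded that N2 would be a nucleophile of roughly ordinary strength. The small ring should present little hindrance to attack at C8, and it might offer some stabilisation of partial positive character there. Bromide should be a good leaving group. The forecaster inferred a barrier height from these features. A polar continuum should stabilise the developing ion pair. The forecaster reasoned that charge separation would have to be fairly advanced before the medium could pay it back. The forecaster pictured C8-Br6 stretched well beyond its normal length, while N2-C8 would still be long. The forecaster guessed a length for each of these two bonds. The forecaster judged that the transition state would be central.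

The calculation locates a saddle point with a single imaginary frequency of 266i cm-1. Of the stretching of the two forming and breaking bonds in the imaginary mode, N2-C8 makes up 52%. How long are the two bonds at that point? The optimised structures pair C8-Br6 measuring 2.01 Å at the reactant end of the path with C8-Br6 measuring 2.61 Å at the transition state. The forecast of 2.50 Å for C8-Br6 came out 0.11 Å too short, which counts as a hit. On the product side stands N2-C8 measuring 1.49 Å at the product end of the path, and the optimised saddle point has N2-C8 measuring 2.35 Å at the transition state. The forecast of 2.10 Å for N2-C8 came out 0.25 Å too short.

How far has each bond come in its bonding? Bond orders are Wiberg bond orders in the IAO basis and charges are IAO charges, at B3LYP-D3(BJ)/ma-def2-SVP (with p functions on hydrogen). The saddle point carries a bond order of 0.21 for N2-C8 at the transition state and a bond order of 0.40 for C8-Br6. N2-C8 stands at 23% of its change in bond order, and C8-Br6 stands at 58% of its change in bond order. On average the two forming and breaking bonds stand at 40% of their change in bond order. The blind forecast that the transition state would be central holds: the transition state is central. At the transition state, C8-Br6 is further along than N2-C8, and along the path C8-Br6 changes before N2-C8. The path has a single stage.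

What happens to the charge on the way to the saddle point? The calculation sets a charge of -0.17 e on Br6 at the reactant end of the path beside a charge of -0.69 e on Br6 at the transition state. Partner A has given up 0.18 e of charge at the transition state, and partner B has taken up 0.18 e of charge at the transition state. Which frontier orbital pair lies closer? The gap from the HOMO of partner A to the LUMO of partner B at B3LYP-D3(BJ)/ma-def2-SVP (with p functions on hydrogen), 6.2 eV, is smaller than the gap from the HOMO of partner B to the LUMO of partner A at B3LYP-D3(BJ)/ma-def2-SVP (with p functions on hydrogen), 6.5 eV.

What does this geometry cost in energy? That question needs a convention: energies are given in electronic energy at M06-2X/def2-TZVP//B3LYP-D3(BJ)/ma-def2-SVP (with p functions on hydrogen) in a conductor-like polarizable continuum model of acetonitrile, unless something else is named, and a barrier is counted from the separated molecules; the geometries were optimised in that medium too. The electronic distortion energy of partner A at B3LYP-D3(BJ)/ma-def2-SVP (with p functions on hydrogen) in a conductor-like polarizable continuum model of acetonitrile, 1.3 kcal/mol, is smaller than that of partner B, 15.8 kcal/mol. The 1.3 kcal/mol of electronic energy to distort partner A, the 15.8 kcal/mol of electronic energy to distort partner B and the electronic interaction energy of -6.8 kcal/mol between them add up to the barrier of 10.3 kcal/mol in electronic energy above the separated molecules at B3LYP-D3(BJ)/ma-def2-SVP (with p functions on hydrogen) in a conductor-like polarizable continuum model of acetonitrile. Going from the gas phase to a conductor-like polarizable continuum model of acetonitrile at B3LYP-D3(BJ)/ma-def2-SVP (with p functions on hydrogen), both on the geometries optimised in a conductor-like polarizable continuum model of acetonitrile, in electronic energy, lowers the barrier, counted from the separated molecules, by 10.5 kcal/mol. Across the whole step the calculation has a reaction energy of -15.7 kcal/mol in electronic energy between the separate, relaxed molecules of the two sides at M06-2X/def2-TZVP//B3LYP-D3(BJ)/ma-def2-SVP (with p functions on hydrogen) in a conductor-like polarizable continuum model of acetonitrile. The remaining question is the height of the barrier. With the saddle point and the minima on both sides kept as optimised at B3LYP-D3(BJ)/ma-def2-SVP (with p functions on hydrogen), the barrier in electronic energy above the separated molecules in a conductor-like polarizable continuum model of acetonitrile comes to 10.3 kcal/mol at B3LYP-D3(BJ)/ma-def2-SVP (with p functions on hydrogen), 15.5 kcal/mol at PBE0-D3(BJ)/def2-TZVP, 16.5 kcal/mol at ωB97M-V/def2-TZVP, 16.5 kcal/mol at ωB97X-D/def2-TZVP and 17.5 kcal/mol at M06-2X/def2-TZVP. The blind forecast of 22.0 kcal/mol for the barrier in electronic energy above the separated molecules at M06-2X/def2-TZVP//B3LYP-D3(BJ)/ma-def2-SVP (with p functions on hydrogen) in a conductor-like polarizable continuum model of acetonitrile came out 4.5 kcal/mol too high.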